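Student: How high is the barrier of this step, when I keep seeing several different numbers for it?

Tutor: Start with the bonds in `O=c1o[cH:3][cH:1][cH:2][cH:5]1.C1CC1[C:6]#[CH:4]>>O=C1O[C@@H:3]2[CH:1]=[CH:2][C@H:5]1[CH:4]=[C:6]2C1CC1`. Two bonds have to be made, C5-C4 and C3-C6. Nothing is drawn as breaking outright, but other bonds change their order: C1-C3 and C5-C2 drop to single bonds, C2-C1 rises to a double bond, and C4-C6 goes from a triple bond to a double bond. In the ring, C3 carries the ring oxygen and C5 carries the carbonyl carbon. On the other partner, C6 carries the cyclopropyl group and C4 carries its hydrogen.

The step drawn here, read from left to right, is a Diels-Alder reaction of a 2-pyrone with an alkyne.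

Two things are open now. How high is the saddle point between these structures? And how does that height change from one kind of energy to the next? Each number we meet belongs to one and the same saddle point.

Before any height, we need the convention: the level is ωB97M-V/def2-TZVP//B3LYP-D3(BJ)/def2-SVP in the gas phase and the energies are given in electronic energy, unless something else is named; a barrier is counted from the separated molecules. We begin with the bare electronic energy, where the calculation finds a 23.8 kcal/mol barrier at ωB97M-V/def2-TZVP//B3LYP-D3(BJ)/def2-SVP in the gas phase, in electronic energy, above the separated molecules. Zero-point energy comes next, with a 24.6 kcal/mol barrier at ωB97M-V/def2-TZVP//B3LYP-D3(BJ)/def2-SVP in the gas phase, in electronic energy with zero-point energy, above the separated molecules. Enthalpy then gives a 24.1 kcal/mol barrier at ωB97M-V/def2-TZVP//B3LYP-D3(BJ)/def2-SVP in the gas phase, in enthalpy, above the separated molecules. Free energy in the harmonic treatment gives a 37.2 kcal/mol barrier at ωB97M-V/def2-TZVP//B3LYP-D3(BJ)/def2-SVP in the gas phase, in free energy (harmonic, 1 atm), above the separated molecules.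

Now the soft vibrations deserve a word. The treatment of low modes after Grimme places the entropy of each vibration between that of a harmonic oscillator and that of a free rotor, the softer the vibration the closer to the rotor, while zero-point energy and enthalpy stay harmonic. With that treatment, the step has a 37.9 kcal/mol barrier at ωB97M-V/def2-TZVP//B3LYP-D3(BJ)/def2-SVP in the gas phase, in free energy (low modes after Grimme, 1 atm), above the separated molecules.

One setting remains, the standard state. For the harmonic treatment, the new standard state gives a 35.3 kcal/mol barrier at ωB97M-V/def2-TZVP//B3LYP-D3(BJ)/def2-SVP in the gas phase, in free energy (harmonic, 1 M), above the separated molecules. For the low modes after Grimme, it gives a 36.0 kcal/mol barrier at ωB97M-V/def2-TZVP//B3LYP-D3(BJ)/def2-SVP in the gas phase, in free energy (low modes after Grimme, 1 M), above the separated molecules.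

Where does the step lead? The product is `O=C1O[C@@H]2C=C[C@H]1C=C2C1CC1`. The step has a reaction energy of -33.7 kcal/mol at ωB97M-V/def2-TZVP//B3LYP-D3(BJ)/def2-SVP in the gas phase, in electronic energy, between the minima at the two ends of the path. It also has a reaction energy of -29.2 kcal/mol at B3LYP-D3(BJ)/def2-SVP in the gas phase, in electronic energy, between the minima at the two ends of the path.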